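Bonds to make and break in `FC(F)(F)c1cccc([CH2:6][C:5]Cl)c1>>FC(F)(F)c1cccc(/[CH:6]=[CH:5]/Cl)c1`: H6-C5 forms and H6-C6 breaks. As drawn, from left to right, this step is a 1,2-shift of hydrogen in a singlet carbene.

The reactant has its carbene carbon at the end of a short side chain on a benzene ring. C5 is that carbene carbon: as drawn it has two neighbours, C6 and a chlorine atom, and bears no hydrogen. C6 is a methylene carbon between C5 and the ring, with two hydrogens, one of them H6 and the other unlabelled. C6-C5 is drawn as a single bond here. The ring has six carbons and carries two substituents, this side chain and a trifluoromethyl group, with one ring carbon between them, a meta relation. No bond of the ring or of the trifluoromethyl group is among those that change, and the carbon-chlorine bond stays in place as well. No formal charge is drawn on either side. Atom for atom the two sides are the same, with nothing leaving and nothing joining: the two molecules are isomers.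

On the way to the product C6-C5 rises to a double bond. C5 now bears chlorine and the former H6, C6 bears the ring and its remaining hydrogen, and the drawing puts the ring and the chlorine trans across the new double bond.

The geometries come from B3LYP-D3(BJ)/def2-SVP; the barriers, electronic energies in the gas phase, count from the reactant at its lowest located minimum. Between B3LYP-D3(BJ)/def2-SVP and B3LYP-D3(BJ)/def2-TZVP this step's barrier moves by +0.5 kcal/mol: from 8.9 kcal/mol to 9.4 kcal/mol. Its class, 117 steps computed alike, has a median of +1.0 kcal/mol for that change, with eight of ten from +0.3 kcal/mol to +1.8 kcal/mol: this step lies inside that span. What to allow for on a next step of this class computed alike: 0.8 kcal/mol around the barrier at B3LYP-D3(BJ)/def2-SVP with the class's median added, as in eight of ten or more of these steps. For this step the sum is 9.9 kcal/mol and the barrier at B3LYP-D3(BJ)/def2-TZVP 9.4 kcal/mol: 0.5 kcal/mol apart, within the allowance; without the median added the miss is 0.5 kcal/mol; this step is one of the 117 steps counted.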